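`C[C:8]#[CH:1].C1CC1[S:3][OH:6]>>C/[CH:8]=[CH:1]/[S@:3](C1CC1)=[O:6]`

`C[C:8]#[CH:1].C1COC([S:3][OH:6])O1>>C/[CH:8]=[CH:1]/[S@:3](C1OCCO1)=[O:6]`

The two reactions shown share their class: either one, taken from left to right as drawn, is a syn addition of a sulfenic acid to an alkyne over five centres, giving the vinyl sulfoxide.

Both the cyclopropyl member and the 1,3-dioxolan-2-yl member start from the same alkyne, propyne, with C1 as its terminal carbon and C8 as the carbon that carries the methyl group. The partner on the left-hand side is in each case a sulfenic acid, with sulfur S3 bonded to oxygen O6 and O6 bonded to hydrogen H6. The right-hand side is one molecule, a vinyl sulfoxide. It has two bonds that the left-hand side lacks: C1-S3 and C8-H6. The bond O6-H6 is gone. C8-C1, a triple bond on the left, is drawn double on the right, and the sulfur-oxygen bond, drawn single on the left, is drawn double on the right. The one group that differs is the substituent on S3. In the cyclopropyl member it is a three-membered carbon ring. In the 1,3-dioxolan-2-yl member it is a five-membered ring with two oxygens, attached through the ring carbon between those oxygens. On both sides of each reaction this group sits directly on S3, an atom whose bonds change.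

A reaction energy is, for both members, the difference between the separate, relaxed molecules of the two sides, left-hand side subtracted from right-hand side; lower means more negative or less positive, and a lower member is named only where the two differ by more than 1.0 kcal/mol; structures are not part of the comparison: reactants and products are the gas-phase ones in both media; the reaction energies compared are electronic ones, from the single level B3LYP-D3(BJ)/def2-SVP.

The cyclopropyl member's reaction energy in the gas phase amounts to -26.3 kcal/mol, the 1,3-dioxolan-2-yl member's to -25.2 kcal/mol; the cyclopropyl member's reaction energy is the lower of the two, by 1.1 kcal/mol.

In a conductor-like polarizable continuum model of acetonitrile the cyclopropyl member shows a reaction energy of -24.9 kcal/mol, the 1,3-dioxolan-2-yl member one of -23.7 kcal/mol; the two differ by 1.2 kcal/mol, with the cyclopropyl member the lower.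

The difference, the 1,3-dioxolan-2-yl member's reaction energy less the cyclopropyl member's, is what a formal exchange would cost or give: the 1,3-dioxolan-2-yl member's reaction forwards together with the cyclopropyl member's backwards.

On going from the gas phase to the conductor-like model of acetonitrile the reaction energy of the cyclopropyl member shifts by +1.4 kcal/mol, the one of the 1,3-dioxolan-2-yl member by +1.5 kcal/mol: the difference goes from +1.1 kcal/mol to +1.2 kcal/mol, a change of 0.1 kcal/mol.

From 200 reactions of this class 279 pairs were formed and counted: signs aside, the median is 0.9 kcal/mol for a reaction energy's shift and 0.5 kcal/mol for a difference's change, and 1.0 kcal/mol bounds the change in eight pairs out of ten; 191 pairs can be ranked in the gas phase, and in the conductor-like model of acetonitrile the ranking is unchanged in 176, reversed in none and lost, as too close, in 15; the pairs counted for the class include this pair.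

In the case of one more pair from this class, no correction is applied: the difference in the gas phase is taken over in the conductor-like model of acetonitrile, and eight times out of ten that misses by 1.0 kcal/mol or less; in 176 of the 191 ranked pairs the lower member stays the same; a difference changes by 0.5 kcal/mol in the median, a reaction energy on its own shifts by 0.9 kcal/mol: more, though not twice as much; what is measured is the change of medium, not the error of the continuum model.

Held against that rule, this pair's difference changes by 0.1 kcal/mol, within the rule's 1.0 kcal/mol; the ranking is the same both times: the cyclopropyl member lies lower in the gas phase and in the conductor-like model of acetonitrile.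

How often such an estimate holds was counted on some computed cases of the class; for further cases it may hold less often.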